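`N#CC[N:9]=[N+:4]=[N-:1].COC[CH:2]=[C:3](C)C`

One position varies in this series: C2, the alkene carbon that bears a single hydrogen and one other group. That group is methoxymethyl, cyclopropyl, ethoxy or dimethylcarbamoyl. The partner is the same azide throughout, `N#CCN=[N+]=[N-]`, and C3, the other alkene carbon, carries two methyl groups in every member. For the methoxymethyl member the reaction is drawn as `N#CC[N:9]=[N+:4]=[N-:1].COC[CH:2]=[C:3](C)C>>COC[C@H:2]1[N:9](CC#N)[N:4]=[N:1][C:3]1(C)C`.

Two bonds form in each member, N9-C2 and N1-C3, and the reacting atoms N9, N4, N1, C3 and C2 make up a ring of five atoms at the transition state. The end of the azide that bears the cyanomethyl group, N9, is joined to the carbon with the varied group. The terminal nitrogen, N1, is joined to the carbon with the two methyl groups. The double bond C2-C3 drops to a single bond, and N9-N4 drops to a single bond as well. Every pair of atoms joined in the reactants stays joined in the product. As drawn, the azide carries a formal positive charge on N4 and a formal negative charge on N1, and the product carries no formal charges. The product holds a ring of three nitrogen atoms and two carbon atoms. In that ring C3 keeps both methyl groups, and C2 keeps its hydrogen and the varied group.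

The four alkenes, in the order of the groups named above, are `COC[CH:2]=[C:3](C)C`, `C[C:3](C)=[CH:2]C1CC1`, `CCO[CH:2]=[C:3](C)C` and `C[C:3](C)=[CH:2]C(=O)N(C)C`. The reacting atoms are the same in all of them, and the ring at the transition state has the same size. The differences begin at the atom bonded to C2, and read outward from C2 the members fall into two sets. In the ethoxy member that atom is an oxygen. In the other three it is a carbon, and these three differ in what that carbon carries. In the methoxymethyl member it is a methylene carbon, with an ether oxygen one atom beyond it. In the cyclopropyl member it belongs to a three-membered ring of carbon atoms. In the dimethylcarbamoyl member it is a carbonyl carbon, double-bonded to oxygen and single-bonded to a nitrogen that bears two methyl groups. Oxygen thus stands at three different places relative to C2: directly on it in the ethoxy member, and two bonds away in both the methoxymethyl and the dimethylcarbamoyl members, once as an ether oxygen and once as a carbonyl oxygen. The cyclopropyl member has no atom other than carbon and hydrogen in its group.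

What do these changes next to C2 do to the climb? How high is the barrier for each group, and which other quantity changes from member to member along with it?

For all that comes next, the level is ωB97M-V/def2-TZVP//B3LYP-D3(BJ)/def2-SVP in the gas phase, the energies are given in electronic energy and a barrier is counted from the separated molecules, unless something else is named. Taking the two groups that attach through a plain carbon, the barrier in electronic energy above the separated molecules at ωB97M-V/def2-TZVP//B3LYP-D3(BJ)/def2-SVP in the gas phase for the cyclopropyl member, 17.6 kcal/mol, is higher than that for the methoxymethyl member, 14.7 kcal/mol. Taking the two remaining groups, the barrier in electronic energy above the separated molecules at ωB97M-V/def2-TZVP//B3LYP-D3(BJ)/def2-SVP in the gas phase for the ethoxy member, 15.9 kcal/mol, and that for the dimethylcarbamoyl member, 15.4 kcal/mol, are about the same. The four groups cover a range of 2.9 kcal/mol between the lowest and the highest value of the barrier in electronic energy above the separated molecules at ωB97M-V/def2-TZVP//B3LYP-D3(BJ)/def2-SVP in the gas phase in the series.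

The reaction energy of each member is the first quantity to set beside these barriers. In rising order of the reaction energy in electronic energy between the separate, relaxed molecules of the two sides at ωB97M-V/def2-TZVP//B3LYP-D3(BJ)/def2-SVP in the gas phase: the cyclopropyl member, -38.1 kcal/mol, and the methoxymethyl member, -38.0 kcal/mol, and the ethoxy member, -37.9 kcal/mol, about the same; the dimethylcarbamoyl member, -34.7 kcal/mol.

The second question concerns the transition state itself: how far have the two new bonds come there? For this, the bond orders are of Wiberg's kind, in the IAO basis, at B3LYP-D3(BJ)/def2-SVP. The transition state is early in all four members. Member by member, the two forming bonds have made 32% of their change in bond order on average at the transition state of the methoxymethyl member, and the two forming bonds have made 32% of their change in bond order on average at the transition state of the cyclopropyl member. For the two remaining groups, the two forming bonds have made 34% of their change in bond order on average at the transition state of the ethoxy member, and the two forming bonds have made 36% of their change in bond order on average at the transition state of the dimethylcarbamoyl member.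

How evenly do the two new bonds change in each member? In rising order of the synchronicity at the transition state: the ethoxy member, 0.65; the cyclopropyl member, 0.89, and the dimethylcarbamoyl member, 0.90, and the methoxymethyl member, 0.93, about the same. Bond by bond, N1-C3 is further along than N9-C2 at the transition state of the ethoxy member.

Now the two forming distances, starting from N1-C3, the bond to the carbon with two methyl groups. In rising order of the length of N1-C3 at the transition state: the ethoxy member, 1.99 Å; the dimethylcarbamoyl member, 2.07 Å; the cyclopropyl member, 2.14 Å, and the methoxymethyl member, 2.16 Å, about the same. Does the N1-C3 distance at the transition state go along with the barrier? Among the four members, in two of the three pairs that differ in both, the lower barrier in electronic energy above the separated molecules at ωB97M-V/def2-TZVP//B3LYP-D3(BJ)/def2-SVP in the gas phase goes with the shorter N1-C3 distance at the transition state, in the other one with the longer: the two do not go one way together; in one further pair the barrier differs though that distance does not. The remaining distance is N9-C2, the bond to the carbon that bears the varied group. In rising order of the length of N9-C2 at the transition state: the dimethylcarbamoyl member, 2.18 Å, and the methoxymethyl member, 2.21 Å, about the same; the cyclopropyl member, 2.25 Å; the ethoxy member, 2.36 Å. Does the N9-C2 distance at the transition state go along with the barrier? Among the four members, in three of the four pairs that differ in both, the lower barrier in electronic energy above the separated molecules at ωB97M-V/def2-TZVP//B3LYP-D3(BJ)/def2-SVP in the gas phase goes with the shorter N9-C2 distance at the transition state, in the other one with the longer.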